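A: On seeing the structures, the forecaster thought of a cyclic loss of ammonia. The reactant is `[H]/N=C(/N)[N:2]([NH2:8])[CH:6](N)[NH2:1]`. C6 carries two amino groups, and N1 is one of them. N8 sits on N2, the neighbour of C6, and bears H8.

B: Which bonds have to change?

A: C6-N1 breaks, N8-H8 breaks and N1-H8 forms. The products as drawn are `[H]/N=C(N)\[N+:2](=[N:8]/[H])[CH-:6]N` and ammonia, `[NH3:1]`. The drawing puts a positive formal charge on N2, now doubly bonded to N8, and a negative one on C6.

B: And the ring at the saddle point?

A: Five atoms: N8, H8, N1, C6 and N2. The forecaster reasoned that a ring of this size would make the hydrogen transfer awkward. It reasoned that N8 should give up its hydrogen reluctantly, and that N1 should be a weak taker.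

B: What did it make of the charges in the product?

A: The forecaster argued that leaving an electron pair on C6 with no medium around to support the charge separation would be costly. In the forecaster's view the substituent on N2 would give the anionic carbon scant help, and the remaining amino group on C6 would add lone-pair repulsion. It therefore expected the product to lie above the reactant and the barrier to be large.

B: And the place of the saddle point on the path?

A: The forecaster inferred that an uphill step should have a transition state resembling the product. H8 would then already stand closer to N1 than to N8.

B: Good. Now the geometry from the calculation.

A: At the start the calculation gives C6-N1 at 1.47 Å at the reactant end of the path and N8-H8 at 1.02 Å. The saddle point shows N1-H8 at 1.17 Å and C6-N1 at 1.95 Å and N8-H8 at 1.52 Å at the transition state. In the ammonia that leaves, the calculation gives N1-H8 at 1.03 Å at the product end of the path.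

B: How far have the bonds changed, counted in bond order?

A: A word on terms: by bond order is meant the Wiberg bond order in the IAO basis, by charge the IAO charge, at B3LYP-D3(BJ)/def2-SVP. The calculation finds that N1-H8 has covered 67% of the way to its product bond order at the transition state, and that N8-H8 has covered 66% of the way to its product bond order. For the carbon-nitrogen bond, C6-N1 has covered 54% of the way to its product bond order.

B: The two bonds to H8, set against each other?

A: At the transition state, N1-H8 and N8-H8 are about equally far along, and along the path N1-H8 and N8-H8 change together. As for the course as a whole, the path runs in one stage.

B: What moves in the imaginary mode?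

A: The calculation gives a single imaginary frequency of 775i cm-1. Within that mode, of the stretching of the three forming and breaking bonds in the imaginary mode, N8-H8 makes up 61%, and of the stretching of the three forming and breaking bonds in the imaginary mode, C6-N1 makes up 8%.

B: Does charge build up on the atoms that the drawing marks?

A: For the carbon the calculation gives 0.21 e on C6 at the reactant end of the path and 0.20 e on C6 at the transition state. For the nitrogen that gives up the hydrogen it gives -0.44 e on N8 at the reactant end of the path and -0.67 e on N8 at the transition state.

B: Then the energies. On what footing?

A: The convention: what follows is electronic energy at ωB97M-V/def2-TZVP on geometries from B3LYP-D3(BJ)/def2-SVP in the gas phase wherever nothing else is named, with each barrier counted from the minimum at the reactant end of the path. The climb comes out as a barrier of 51.1 kcal/mol in electronic energy above the minimum at the reactant end of the path at ωB97M-V/def2-TZVP//B3LYP-D3(BJ)/def2-SVP in the gas phase. For the step as a whole the calculation gives a reaction energy of 24.1 kcal/mol in electronic energy between the minima at the two ends of the path at ωB97M-V/def2-TZVP//B3LYP-D3(BJ)/def2-SVP in the gas phase.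

B: Does the choice of functional matter at this saddle point?

A: According to the calculation, the same saddle point gives a barrier in electronic energy above the minimum at the reactant end of the path in the gas phase of 47.0 kcal/mol at B3LYP-D3(BJ)/def2-SVP, 51.6 kcal/mol at M06-2X/def2-TZVP and 51.1 kcal/mol at ωB97M-V/def2-TZVP.

B: Now item by item. The barrier?

A: On the barrier: the blind forecast of 45.0 kcal/mol for the barrier in electronic energy above the minimum at the reactant end of the path at ωB97M-V/def2-TZVP//B3LYP-D3(BJ)/def2-SVP in the gas phase came out 6.1 kcal/mol too low.

B: The position of the saddle point?

A: On the position: the blind forecast that the transition state would be late holds: this is a late transition state.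

B: The new bond to hydrogen?

A: On N1-H8: the blind forecast of 1.22 Å for N1-H8 at the transition state came out 0.05 Å too long, which counts as a hit.

B: And the old one?

A: On N8-H8: the forecast of 1.38 Å for N8-H8 came out 0.14 Å too short, which counts as a hit.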